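`Cc1n[nH][n:8][cH:9]1`

I start with the ring in which the bonds change. At the saddle point it has three atoms: C9, N8 and H9. C9 and N8 are neighbours in the five-membered ring of the reactant `Cc1n[nH][n:8][cH:9]1`. H9 sits on C9 there. In the product `CC1=[C+:9][NH:8]N[N-]1` it sits on N8. So the bookkeeping is short. C9-H9 breaks. N8-H9 forms. The hydrogen moves from one atom to the one next to it, and nothing else in the skeleton is rewired.

I look at the drawn product once again. C9 now carries a formal positive charge and no hydrogen. The nitrogen next to the methyl-bearing carbon carries a formal negative charge. The reactant is drawn with no formal charges at all. The methyl group stays where it was.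

Now I need energies, and I fix the convention: the level is B3LYP-D3(BJ)/def2-SVP in the gas phase and the energies are given in electronic energy, unless something else is named; a barrier is counted from the minimum at the reactant end of the path. The saddle point and the minima on both sides were optimised there, and every other level is a single point on those structures.

My questions are these. How high is the barrier for this hydrogen shift? How much does the number move when the level changes? Does the reaction energy move too?

I take the barriers in one go, functional after functional. The calculation finds that, with the saddle point and the minima on both sides kept as optimised at B3LYP-D3(BJ)/def2-SVP, the barrier in electronic energy above the minimum at the reactant end of the path in the gas phase comes to 86.0 kcal/mol at B3LYP/def2-SVP, 85.2 kcal/mol at M06-2X/def2-TZVP, 84.0 kcal/mol at ωB97M-V/def2-TZVP and 86.0 kcal/mol at B3LYP-D3(BJ)/def2-SVP.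

Next the reaction energies, in the same order. The calculation gives a reaction energy of 52.1 kcal/mol in electronic energy between the minima at the two ends of the path at B3LYP-D3(BJ)/def2-SVP in the gas phase. Leaving out the dispersion term, I get a reaction energy of 52.1 kcal/mol in electronic energy between the minima at the two ends of the path at B3LYP/def2-SVP//B3LYP-D3(BJ)/def2-SVP in the gas phase. The next functional gives a reaction energy of 52.3 kcal/mol in electronic energy between the minima at the two ends of the path at M06-2X/def2-TZVP//B3LYP-D3(BJ)/def2-SVP in the gas phase. The last one gives a reaction energy of 51.2 kcal/mol in electronic energy between the minima at the two ends of the path at ωB97M-V/def2-TZVP//B3LYP-D3(BJ)/def2-SVP in the gas phase.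

Now the shifts of the barrier against the geometry's own level. I go one by one. Going from B3LYP-D3(BJ)/def2-SVP to B3LYP/def2-SVP//B3LYP-D3(BJ)/def2-SVP, in electronic energy in the gas phase, moves the barrier, counted from the minimum at the reactant end of the path, by 0.1 kcal/mol, which counts as about the same. Going from B3LYP-D3(BJ)/def2-SVP to M06-2X/def2-TZVP//B3LYP-D3(BJ)/def2-SVP, in electronic energy in the gas phase, moves the barrier, counted from the minimum at the reactant end of the path, by 0.8 kcal/mol, which counts as about the same. Going from B3LYP-D3(BJ)/def2-SVP to ωB97M-V/def2-TZVP//B3LYP-D3(BJ)/def2-SVP, in electronic energy in the gas phase, lowers the barrier, counted from the minimum at the reactant end of the path, by 2.0 kcal/mol.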